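In `C=[C:7]1[O:9][C:2](=O)[C@@:5]1(C)c1ccncc1>>C=[C:7]=[C:5](C)c1ccncc1.O=[C:2]=[O:9]`, the ring carbon C5 bears a methyl group and a pyridine ring, attached through the carbon para to the pyridine nitrogen; its two ring neighbours are C7, which bears an exocyclic methylene group, and the carbonyl carbon C2. The step drawn here, read from left to right, is a loss of carbon dioxide from a 4-alkylidene beta-lactone to an allene. The lactone ring of the reactant has four members. Its atoms run C5, C2, O9, C7 and back to C5, so O9 is the ring oxygen, singly bonded to C2 and to C7, and C2 also carries the exocyclic carbonyl oxygen. C5 holds no hydrogen: its four bonds go to C2, C7, the methyl carbon and the pyridine ring, and it is the one stereocentre drawn. C7 is joined by a double bond to the terminal methylene carbon and by single bonds to O9 and C5. No formal charge appears in any of the drawn species. Every atom of the lactone ring takes part in the change. Two ring bonds break, C5-C2 and O9-C7, and they lie on opposite sides of the ring. C5-C7 rises to a double bond, so C7 now carries two double bonds, one to C5 and one to the methylene carbon, and the stereocentre at C5 is gone. C2-O9 rises to a double bond, and C2 departs with O9 and the former carbonyl oxygen as carbon dioxide. No bond to the methyl group or within the pyridine ring changes. Both barriers are electronic energies in the gas phase, counted from the reactant at its lowest located minimum, on geometries from B3LYP-D3(BJ)/def2-SVP. +3.7 kcal/mol: by so much this step's barrier moves from B3LYP-D3(BJ)/def2-SVP, 46.2 kcal/mol, to ωB97M-V/def2-TZVP, 49.9 kcal/mol. Eight of ten of the 39 steps of its class computed alike show a move between +3.2 kcal/mol and +4.4 kcal/mol, with a median of +3.8 kcal/mol: this step lies inside that span. A next step of this class computed alike: its barrier at B3LYP-D3(BJ)/def2-SVP plus the class's median, give or take 0.6 kcal/mol, is what to expect at ωB97M-V/def2-TZVP: it held in eight of ten or more of these steps. On this step itself 46.2 kcal/mol with the median added gives 50.0 kcal/mol, 0.1 kcal/mol from the 49.9 kcal/mol at ωB97M-V/def2-TZVP: within that allowance; with nothing added the two barriers lie 3.7 kcal/mol apart; this step is itself among the 39 steps counted.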